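The bonds that have to be made and broken stand in the reaction as drawn: `[CH3:8][OH:5].N#CC[N:1]=[CH2:4]>>[CH2:8]=[O:5].N#CC[NH:1][CH3:4]`. One reactant is methanol, whose carbon C8 carries three hydrogens, H8 among them, and whose oxygen O5 carries H5. The other is an imine, in which N1 is double-bonded to C4, a methylene end. On its other side N1 bears a cyanomethyl group, a methylene carbon with the cyano group on it. H5 and H8 pass from methanol to the imine: O5-H5 breaks and H5-N1 forms, while H8-C8 breaks and H8-C4 forms. C8-O5 rises to a double bond, and C4-N1 drops to a single bond. Methanol ends as formaldehyde. The other product is a secondary amine in which N1 bears the former H5 and C4, now carrying the former H8, is a methyl group. We have computed 54 reactions of this reaction's class ourselves and counted them into a card (the numbers of one class's reactions, counted together); as drawn, each of them is an uncatalysed transfer of two hydrogens from an alcohol to an imine; without exception they pair an alkanol, a primary alcohol, or a secondary alcohol with a methyl group on the carbinol carbon, with an imine of formaldehyde, an N-methyl aldimine of another aldehyde or an imine of acetone; each holds 7 to 11 non-hydrogen atoms in all. A barrier counts from the separated molecules; all energies are electronic, at ωB97M-V/def2-TZVP//B3LYP-D3(BJ)/def2-SVP in the gas phase. Eight of ten barriers of the card lie between 28.1 kcal/mol and 31.3 kcal/mol; the median is 29.4 kcal/mol. The card's test on itself: each member is left out in turn and given the median of the others; the mean absolute error is 1.0 kcal/mol, and 85% of the estimates lie within two kcal/mol. Without this reaction in the count the card's median, its estimate, is 29.4 kcal/mol. 30.2 kcal/mol is the barrier from this reaction's own calculation. This barrier lies inside the span in which eight of ten of the card's barriers lie. The estimate missed by 0.8 kcal/mol, too low; that is about as large as the card's mean error of 1.0 kcal/mol. At the saddle point, for H8-C4 eight of ten of the card's reactions have 1.51 Å to 1.54 Å, the card estimates 1.53 Å, and the calculation gives 1.48 Å; for H5-N1 eight of ten of the card's reactions have 1.10 Å to 1.16 Å, the card estimates 1.14 Å, and the calculation gives 1.19 Å; for H8-C8 eight of ten of the card's reactions have 1.26 Å to 1.29 Å, the card estimates 1.28 Å, and the calculation gives 1.29 Å; for O5-H5 eight of ten of the card's reactions have 1.32 Å to 1.47 Å, the card estimates 1.38 Å, and the calculation gives 1.28 Å.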